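`CC[C:4](C)=[N+:7]=[N-:8].C[C:9]#[CH:6]>>CC[C@@:4]1(C)[N:7]=[N:8][CH:6]=[C:9]1C`

`CC[C:4](C)=[N+:7]=[N-:8].OC[C:9]#[CH:6]>>CC[C@@:4]1(C)[N:7]=[N:8][CH:6]=[C:9]1CO`

Taken from left to right as drawn, the one reaction is a 1,3-dipolar cycloaddition of a diazo compound to an alkyne and so is the other.

The methyl group on C9 of the methyl member is a hydroxymethyl group in the hydroxymethyl member, and that is the single change between the two drawings. On the left-hand side of each reaction stand two molecules: a diazo compound, with C4 carrying an ethyl and a methyl group and joined to N7, and N7 joined to N8; and a terminal alkyne, with its triple bond between C9 and C6 and a hydrogen on C6. On the right-hand side stands one molecule, a five-membered ring of C4, N7, N8, C6 and C9. That ring has two bonds the left-hand side lacks: C4-C9 and N8-C6. No bond is lost outright. C4-N7 drops to a single bond, and C9-C6 is double on the right-hand side where it is triple on the left. The formal charges on N7 and N8 are gone. The changed group sits directly on C9, an atom whose bonds change: on the left-hand side on an alkyne carbon, on the right-hand side on a ring carbon bonded to C4 and C6. In the hydroxymethyl member the group's oxygen is bonded to the group's carbon, not to C9.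

Reactants and products keep the structures optimised at B3LYP-D3(BJ)/def2-SVP, at whichever level their energy is computed; either member's reaction energy is a difference between the separate, relaxed molecules of the two sides: right-hand side less left-hand side; what is compared throughout is the electronic reaction energy in the gas phase; a difference of 1.0 kcal/mol or less is too close to call; above that, the lower reaction energy is the more negative or less positive one.

The methyl member has a reaction energy of -48.6 kcal/mol at B3LYP/def2-SVP, the hydroxymethyl member one of -50.8 kcal/mol; the hydroxymethyl member's reaction energy is the lower of the two, by 2.2 kcal/mol.

At B3LYP-D3(BJ)/def2-SVP the reaction energy of the methyl member is -56.5 kcal/mol and that of the hydroxymethyl member -59.4 kcal/mol: the hydroxymethyl member is lower in reaction energy by 2.9 kcal/mol.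

The difference, the hydroxymethyl member's reaction energy less the methyl member's, is itself a reaction energy: that of a formal exchange, the hydroxymethyl member's reaction run forwards and the methyl member's run backwards.

Putting B3LYP-D3(BJ)/def2-SVP in place of B3LYP/def2-SVP shifts the methyl member's reaction energy by -7.9 kcal/mol and the hydroxymethyl member's by -8.6 kcal/mol; with its sign, the difference is -2.2 kcal/mol before and -2.9 kcal/mol after the change, 0.7 kcal/mol apart.

For this class the count runs over 329 pairs, which draw on 315 reactions: by size, reaction energies shift by 6.8 kcal/mol in the median and differences change by 0.7 kcal/mol; eight in ten differences change by no more than 1.7 kcal/mol; 241 pairs can be ranked at B3LYP/def2-SVP, and at B3LYP-D3(BJ)/def2-SVP the ranking is unchanged in 218, reversed in 5 and lost, as too close, in 18; this pair was itself counted.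

On a further pair from this class, take the difference as it stands at B3LYP/def2-SVP and use that value at B3LYP-D3(BJ)/def2-SVP: eight pairs out of ten stay within 1.7 kcal/mol; the lower member stays the lower in 218 of 241 pairs that can be ranked; the 0.7 kcal/mol of a difference compares with 6.8 kcal/mol for a reaction energy on its own: at least double; what is measured is the change of level, not the error of either level.

Carried over unchanged, this pair's difference would be off by 0.7 kcal/mol, within the 1.7 kcal/mol allowed; and the hydroxymethyl member keeps the lower reaction energy from B3LYP/def2-SVP to B3LYP-D3(BJ)/def2-SVP.

How often such an estimate holds was counted on some computed cases of the class; for further cases it may hold less often.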